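Notes to self on the ethylene insertion. What the forecaster could see: the drawn structures, the list of bonds that change, the level of theory and the medium. What it could not see: any energy, length or bond order from the calculation.

The structures first. Partner A is `[H]/N=[C:7]1/C(=C)C[C:4]1=O`, which bears C4 and C7, and partner B is `[CH2:3]=[CH2:8]`, which bears C3 and C8. In partner A, C4 is the carbonyl carbon and C7 is the imine carbon, and the two are direct neighbours in a four-membered ring that also holds a methylene group and the carbon with the exocyclic methylene. The whole step is `[H]/N=[C:7]1/C(=C)C[C:4]1=O.[CH2:3]=[CH2:8]>>[H]/N=[C:7]1/C(=C)C[C:4](=O)[CH2:8][CH2:3]1`. C8-C4 forms, C3-C7 forms, and C4-C7 breaks, so the two carbons of partner B end up between C4 and C7. The product `[H]/N=C1\CCC(=O)CC1=C` has a six-membered ring that keeps the ketone, the imine and the exocyclic methylene.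

Now the forecast. The forecaster reasoned that two sigma electrons and two pi electrons would have to be reshuffled into two new sigma bonds. It reasoned that such a four-electron process should be orbitally disfavoured, and that the barrier should be raised by it. The forecaster thought the opening of the small ring and the trade of a pi bond for a sigma bond would push the other way. The forecaster judged the ring bond between the two heteroatom-bearing carbons to be weak and polarised, and it expected only some help from that. Weighing these against each other gave its guess for the barrier. On geometry, the forecaster pictured the ring bond as stretched at the saddle point, and it expected the bond from C8 to the carbonyl carbon to be the lagging one of the two new bonds. For the position, the forecaster argued that the energy release would pull the saddle point toward the reactants while the orbital penalty would push it toward the product, and it guessed a place midway.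

Geometry of the saddle point comes next in my notes. The reacting atoms form a ring of four atoms there. For the new bond at the carbonyl carbon, the optimised structure has C8-C4 measuring 1.85 Å at the transition state. The forecast of 2.35 Å for C8-C4 is 0.50 Å longer than the calculated value. The ring bond starts with C4-C7 measuring 1.54 Å at the reactant end of the path, and the saddle point shows C4-C7 measuring 1.86 Å at the transition state. On this ring bond, the forecast of 2.10 Å for C4-C7 is 0.24 Å longer than the calculated value. For the remaining new bond, C3-C7 at the transition state, 2.22 Å, is longer than C8-C4, 1.85 Å. So the forecaster's guess that C8-C4 would be the lagging new bond does not hold.

Then the energy. Convention for everything below: the level is M06-2X/def2-TZVP//B3LYP-D3(BJ)/def2-SVP in the gas phase and the energies are given in electronic energy, unless something else is named; a barrier is counted from the complex of the two partners. The climb from the complex comes out as a barrier of 51.7 kcal/mol in electronic energy above the complex of the two partners at M06-2X/def2-TZVP//B3LYP-D3(BJ)/def2-SVP in the gas phase. The blind forecast of 43.0 kcal/mol for the barrier in electronic energy above the complex of the two partners at M06-2X/def2-TZVP//B3LYP-D3(BJ)/def2-SVP in the gas phase lies 8.7 kcal/mol under the calculated value. At the other end of the path the calculation finds a reaction energy in electronic energy between the minima at the two ends of the path at M06-2X/def2-TZVP//B3LYP-D3(BJ)/def2-SVP in the gas phase that comes to -51.6 kcal/mol.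

Where the climb goes can be looked at partner by partner. The 34.6 kcal/mol of electronic energy to distort partner A, the 7.9 kcal/mol of electronic energy to distort partner B and the electronic interaction energy of 5.3 kcal/mol between them add up to the barrier of 47.8 kcal/mol in electronic energy above the separated molecules at B3LYP-D3(BJ)/def2-SVP in the gas phase.

Finally, how far the bonds have come at the top. A note on definitions: the bond orders are of Wiberg's kind, in the IAO basis and the charges are IAO charges, at B3LYP-D3(BJ)/def2-SVP. Bond by bond, C8-C4 has covered 53% of the way to its product bond order at the transition state, C4-C7 has covered 45% of the way to its product bond order, and C3-C7 has covered 23% of the way to its product bond order. Over the set, the three forming and breaking bonds have made 40% of their change in bond order on average. The ethylene bond itself shows a bond order of 1.31 for C8-C3. As to where the saddle point sits on the path, the blind forecast that the transition state would be central holds: this is a central transition state.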